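Question: for the addition of `CC[C:5]#[N+:7][O-:6]` to `COC(=O)[C:8](Cl)=[CH2:4]`, giving `CC[C:5]1=[N:7][O:6][CH2:4][C@:8]1(Cl)C(=O)OC`, state which bonds change and how high the computed barrier stands at each of the four levels applied to it.

Answer. Two bonds have to be made and none has to be broken outright. C5-C8 forms between the carbon of the nitrile oxide and the alkene carbon that carries the chlorine atom and the ester group. O6-C4 forms between the oxide oxygen and the methylene end of the alkene. To pay for these, C5-N7 drops to a double bond and C8-C4 drops to a single bond. The product as drawn holds a ring of five members, in which C8 has become a stereocentre bearing the chlorine atom, the ester group, C4 and C5. The ethyl group stays on C5 throughout. At the saddle point the reacting atoms C5, N7, O6, C4 and C8 form a ring of five atoms, and the ester carbonyl group lies s-trans to the reacting C8-C4 double bond.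

All structures, meaning the saddle point and the minima on both sides of it, were optimised at B3LYP-D3(BJ)/def2-SVP in the gas phase. Every other level enters as a single point on those structures. Two things are open. How high is the barrier at the level that supplied the structures? What does each of the three other levels make of it?

An energy needs its convention stated beforehand: what follows is electronic energy at B3LYP-D3(BJ)/def2-SVP in the gas phase wherever nothing else is named, with each barrier counted from the separated molecules. At the level of the optimisation, the approach of the two molecules costs a barrier of 5.9 kcal/mol in electronic energy above the separated molecules at B3LYP-D3(BJ)/def2-SVP in the gas phase. The ring closure comes with a reaction energy in electronic energy between the separate, relaxed molecules of the two sides at B3LYP-D3(BJ)/def2-SVP in the gas phase that comes to -40.9 kcal/mol.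

Now the other levels, taken one by one, beginning with the one that shares its name up to the basis set. There the calculation finds a barrier of 10.1 kcal/mol in electronic energy above the separated molecules at B3LYP-D3(BJ)/def2-TZVP//B3LYP-D3(BJ)/def2-SVP in the gas phase. As for the difference, set against B3LYP-D3(BJ)/def2-SVP, B3LYP-D3(BJ)/def2-TZVP//B3LYP-D3(BJ)/def2-SVP raises the barrier, counted from the separated molecules, by 4.2 kcal/mol, both in electronic energy in the gas phase.

Next in line, the single points yield a barrier of 11.0 kcal/mol in electronic energy above the separated molecules at M06-2X/6-311+G(d,p)//B3LYP-D3(BJ)/def2-SVP in the gas phase. Here set against B3LYP-D3(BJ)/def2-SVP, M06-2X/6-311+G(d,p)//B3LYP-D3(BJ)/def2-SVP raises the barrier, counted from the separated molecules, by 5.1 kcal/mol, both in electronic energy in the gas phase.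

The fourth level assigns to the same step a barrier of 12.1 kcal/mol in electronic energy above the separated molecules at ωB97X-D/6-311+G(d,p)//B3LYP-D3(BJ)/def2-SVP in the gas phase. For this one, set against B3LYP-D3(BJ)/def2-SVP, ωB97X-D/6-311+G(d,p)//B3LYP-D3(BJ)/def2-SVP raises the barrier, counted from the separated molecules, by 6.2 kcal/mol, both in electronic energy in the gas phase.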